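In `CCC[C@:1]1(C)[CH:5]=[CH:7][C:2]1=O>>CCC/[C:1](C)=[CH:5]/[CH:7]=[C:2]=O`, the ring carbon C1 carries a methyl group and a propyl group, holds no hydrogen, and is bonded to C2 and to C5. C2 is the carbonyl carbon, and its oxygen is the only group it bears. C5 and C7 each bear one hydrogen and share the double bond of the ring. The drawn reactant is thus a four-membered carbon ring with one carbon-carbon double bond and one carbonyl group. On the right the ring is gone, and an open chain runs from C1 through C5 and C7 to C2. C1-C2 breaks. C5-C1 rises to a double bond, C2-C7 rises to a double bond, and C7-C5 drops to a single bond. On the right C2 therefore carries two double bonds, one to C7 and one to oxygen, while C1 keeps its methyl and propyl groups.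

The step drawn here, read from left to right, is an electrocyclic ring opening of a cyclobutenone to a vinylketene.

How high is the saddle point between these two structures? From which point is that height counted? How far does the number move from one level of theory to the next, on the same geometries? And where does the step end in energy?

Throughout, unless the sentence names something else, read every energy as electronic energy at ωB97M-V/def2-TZVP on geometries from B3LYP-D3(BJ)/def2-SVP in the gas phase and every barrier as measured from the reactant at its lowest located minimum. The ring opening faces a barrier that comes to 31.6 kcal/mol in electronic energy above the reactant at its lowest located minimum at ωB97M-V/def2-TZVP//B3LYP-D3(BJ)/def2-SVP in the gas phase.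

The starting point of the count comes next. The minimum at the reactant end of the path is a starting point of its own. With that zero, the same saddle point carries a barrier that comes to 31.2 kcal/mol in electronic energy above the minimum at the reactant end of the path at ωB97M-V/def2-TZVP//B3LYP-D3(BJ)/def2-SVP in the gas phase.

Then comes the level of theory, with the structures held in place. Level after level on the same structures (the saddle point and the minima on both sides, from B3LYP-D3(BJ)/def2-SVP), the barrier in electronic energy above the reactant at its lowest located minimum in the gas phase reads 27.8 kcal/mol at B3LYP-D3(BJ)/def2-SVP, 27.7 kcal/mol at B3LYP/6-31G(d), 26.6 kcal/mol at B3LYP-D3(BJ)/def2-TZVP, 29.3 kcal/mol at PBE0-D3(BJ)/def2-TZVP and 31.6 kcal/mol at ωB97M-V/def2-TZVP. Three of these values can also be set against the level that supplied the geometries. In the first comparison, from B3LYP-D3(BJ)/def2-SVP to B3LYP/6-31G(d)//B3LYP-D3(BJ)/def2-SVP the barrier, counted from the reactant at its lowest located minimum, moves by 0.1 kcal/mol: the two values count as about the same; both barriers are in electronic energy in the gas phase. In the second, from B3LYP-D3(BJ)/def2-SVP to B3LYP-D3(BJ)/def2-TZVP//B3LYP-D3(BJ)/def2-SVP the barrier, counted from the reactant at its lowest located minimum, falls by 1.2 kcal/mol; both barriers are in electronic energy in the gas phase. In the third, from B3LYP-D3(BJ)/def2-SVP to PBE0-D3(BJ)/def2-TZVP//B3LYP-D3(BJ)/def2-SVP the barrier, counted from the reactant at its lowest located minimum, rises by 1.5 kcal/mol; both barriers are in electronic energy in the gas phase.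

What remains is where the step leads, from the ring on the left to the open chain on the right. The step has a reaction energy that comes to -2.5 kcal/mol in electronic energy between the minima at the two ends of the path at ωB97M-V/def2-TZVP//B3LYP-D3(BJ)/def2-SVP in the gas phase. It also shows a reaction energy that comes to -5.6 kcal/mol in electronic energy between the minima at the two ends of the path at B3LYP-D3(BJ)/def2-SVP in the gas phase.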